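What can be read off `C/[N:1]=[C:5](\N)[CH:7](O)[C:6]#N` before any number is known? N1 carries a methyl group and is doubly bonded to C5. C5 also bears an amino group and is singly bonded to C7. C7 holds a hydroxyl group, one hydrogen and the cyano carbon C6. In the product `C[N:1]([C:6]#N)/[C:5](N)=[CH:7]/O` the cyano group sits on N1. Two bonds change as drawn: N1-C6 forms and C7-C6 breaks. Beside them, C5-N1 drops to a single bond and C7-C5 rises to a double bond. N1, C5, C7 and C6 are the reacting atoms, so they make a ring of four atoms at the saddle point.

What would one say about that ring from the drawings alone? The forecaster reasoned that the hydroxyl group on C7 and the amino group on C5 push electron density toward C7. It reasoned that C7 could therefore take on cationic character while the cyano group became cyanide-like. The forecaster mistook the imine nitrogen N1 for a weak nucleophile, though in an amidine this nitrogen is a good one, and so expected the breaking bond to be further along than the forming one. Both partial bonds were expected to be long. The forecaster thought a four-centre shift costly because the migrating carbon could not overlap with both termini at once, and it expected the push-pull stabilisation to take something off the barrier.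

How long are the two bonds at the saddle point? The calculation gives lengths of 1.47 Å for N1-C6 and 1.92 Å for C7-C6 at the transition state. On the forming bond: the forecast of 2.20 Å for N1-C6 is 0.73 Å longer than the calculated value. On the breaking bond: the forecast of 2.15 Å for C7-C6 is 0.23 Å longer than the calculated value.

A length alone does not say what share of its change a bond has made. What has to be known is the bond order, and what that word means here: the charges are IAO charges and the bond orders are of Wiberg's kind, in the IAO basis, at B3LYP-D3(BJ)/def2-SVP on the data set's geometries. The calculation gives N1-C6 with a bond order of 0.88 at the transition state and C7-C6 with a bond order of 0.49. On the share of each: N1-C6 has made 81% of its change in bond order, and C7-C6 has made 53% of its change in bond order. On the two compared: the blind forecast that C7-C6 would be further along than N1-C6 at the transition state does not hold: at the transition state, C7-C6 is less advanced than N1-C6. What of the two bonds that only change their order? The calculation finds C7-C5 with a bond order of 1.11 at the transition state and C5-N1 with a bond order of 1.35.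

Is the cyano carbon cyanide-like and C7 cationic there? The calculation puts a charge of 0.12 e on C6 and a charge of -0.10 e on C7, with a charge of -0.13 e on N1. On these charges the forecast of a cationic C7 does not hold, nor is the cyano carbon cyanide-like.

Which side does the saddle point look like? On average, the two forming and breaking bonds have made 67% of their change in bond order on average, and this is a late transition state.

Only now the energies, and a sceptic asks whose they are and how they are counted. The RGD1 data set gives the energies, at B3LYP-D3/TZVP; ours, on the set's geometries, are the bond orders and charges, at B3LYP-D3(BJ)/def2-SVP; the set assigned the saddle point to this reaction with a trained classifier, and it reports no path followed from it at a DFT level. The convention is this: what follows is electronic energy at B3LYP-D3/TZVP in the gas phase wherever nothing else is named, with each barrier counted from the reactant as the data set optimised it on its own. How high is the climb? The calculation gives a barrier of 59.3 kcal/mol in electronic energy at B3LYP-D3/TZVP in the gas phase (above the reactant as the data set optimised it on its own). On the barrier: the blind forecast of 36.0 kcal/mol for the barrier in electronic energy at B3LYP-D3/TZVP in the gas phase (above the reactant as the data set optimised it on its own) lies 23.3 kcal/mol under the calculated value. How do the two sides compare? The calculation gives a reaction energy in electronic energy at B3LYP-D3/TZVP in the gas phase (between the molecules of the two sides, each as the data set optimised it on its own) that comes to 16.0 kcal/mol. For the way back it gives a reverse barrier of 43.3 kcal/mol in electronic energy at B3LYP-D3/TZVP in the gas phase (above the product as the data set optimised it on its own).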